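At the reactant end of the path stand two molecules, and the step joins them into one: `CC[C:7]#[N+:9][CH2-:6].C[C:4](C)=[CH:1]C(F)(F)F>>CC[C:7]1=[N:9][CH2:6][C@@H:1](C(F)(F)F)[C:4]1(C)C`

As drawn, from left to right, this step is a 1,3-dipolar cycloaddition of a nitrile ylide to an alkene.

In the nitrile ylide, C7 carries the ethyl group and is triply bonded to N9, which bears the formal positive charge. N9 is also bonded to the methylene end, C6, which bears the formal negative charge. In the alkene, C4 carries two methyl groups and is doubly bonded to C1, which carries one hydrogen and the trifluoromethyl group. At this end of the path C7 has no bond to C4, and C6 has no bond to C1.

Set the two sides of the drawing against each other. Two bonds form, C7-C4 and C6-C1, and C4-C1 drops to a single bond. The product holds a five-membered ring of four carbons and one nitrogen. Going round it, C7 is doubly bonded to N9, N9 is singly bonded to C6, C6 to C1, C1 to C4, and C4 to C7. C7 keeps the ethyl group, C4 keeps both methyl groups, and C1 keeps the trifluoromethyl group and its hydrogen.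

Two conventions hold for all that comes next. Unless something else is named, barriers are counted from the complex of the two partners and given in electronic energy, in the gas phase, at B3LYP-D3(BJ)/def2-SVP. Throughout, charges are IAO charges and bond orders are Wiberg bond orders in the IAO basis.

With C7-C4 and C6-C1 both still to form, how far apart do these atoms stand at a point on the climb towards the saddle? Once 26% of the stretch of the path in which the bonds change lies behind, the electronic energy at B3LYP-D3(BJ)/def2-SVP in the gas phase has come to 7.0 kcal/mol above the complex of the two partners; C7-C4 measures 2.49 Å (bond order 0.14), C6-C1 measures 2.78 Å (0.10).

Where does the transition state lie? The transition state comes at 39% of the stretch of the path in which the bonds change. For the changing bonds, judged by how far the bond changes have come at the transition state, 22% on average (under 40% early, over 60% late), the transition state is early; the per cent of the stretch says where it lies on the way, which is another measure.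

How much energy does the path ask for between the complex of the two partners and that transition state? The calculation finds a barrier of 7.8 kcal/mol above the complex of the two partners, in electronic energy at B3LYP-D3(BJ)/def2-SVP in the gas phase. Beside it stands a barrier of 9.3 kcal/mol above the complex of the two partners, in electronic energy at ωB97M-V/def2-TZVP//B3LYP-D3(BJ)/def2-SVP in the gas phase. Along the path the bonds change in one stage.

What lengths do C7-C4 and C6-C1 reach on the far side of the transition state? Once 97% of the stretch of the path in which the bonds change lies behind, the electronic energy at B3LYP-D3(BJ)/def2-SVP in the gas phase has come to 45.3 kcal/mol below the complex of the two partners; C7-C4 measures 1.70 Å (bond order 0.90), C6-C1 measures 1.73 Å (0.91). The path goes on beyond the point at 97% of that stretch: the energy there is still 18.1 kcal/mol above the minimum at the product end of the path. The step has a reaction energy of -63.4 kcal/mol between the minima at the two ends of the path, in electronic energy at B3LYP-D3(BJ)/def2-SVP in the gas phase. B3LYP-D3(BJ)/def2-SVP puts this step's reaction energy too high: on the same geometries ωB97M-V/def2-TZVP gives -72.1 kcal/mol.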